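`[CH2:4]=[N+:5]=[N-:3].CC/[CH:2]=[CH:6]/[N+](=O)[O-]>>CC[C@H:2]1[CH2:4][N:5]=[N:3][C@@H:6]1[N+](=O)[O-]`

`[CH2:4]=[N+:5]=[N-:3].CC(C)/[CH:2]=[CH:6]/[N+](=O)[O-]>>CC(C)[C@@H:2]1[CH2:4][N:5]=[N:3][C@H:6]1[N+](=O)[O-]`

One class holds both reactions shown: taken from left to right as drawn, either one is a 1,3-dipolar cycloaddition of a diazo compound to an alkene.

Both the ethyl member and the isopropyl member have the same diazomethane molecule on the left-hand side: a chain of C4, N5 and N3, with a formal positive charge on N5 and a formal negative charge on N3. Beside it stands an alkene whose double bond joins C2 and C6, with a nitro group on C6. The right-hand side of each reaction holds one molecule, a five-membered ring of C2, C4, N5, N3 and C6. For both members, the ring has two bonds that the left-hand side lacks: C4-C2 and N3-C6. No link between two atoms is gone on the right-hand side, but C4-N5 drops to a single bond, C2-C6 drops to a single bond, and the formal charges on N5 and N3 are gone. The one group that is changed stands on C2: an ethyl group in the ethyl member, an isopropyl group in the isopropyl member. On the left-hand side it sits on an alkene carbon whose bonds change. On the right-hand side it sits on that same atom, now a ring carbon bonded to C4 and C6.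

The level B3LYP-D3(BJ)/def2-SVP and electronic energy are common to the four reaction energies; which member has the lower, that is the more negative, reaction energy is said only for differences above 1.0 kcal/mol; for both members the reaction energy is taken between the separate, relaxed molecules of the two sides, right-hand side less left-hand side; reactants and products keep their gas-phase structures, and the solvent model is applied to these in a single-point calculation.

Taken in the gas phase, the reaction energy is -29.9 kcal/mol in the ethyl member's case and -30.6 kcal/mol in the isopropyl member's; neither is named as the lower, since 0.7 kcal/mol is too close to call.

The ethyl member has a reaction energy of -30.0 kcal/mol in a conductor-like polarizable continuum model of acetonitrile, the isopropyl member one of -31.1 kcal/mol; the difference comes to 1.1 kcal/mol, and the lower value belongs to the isopropyl member.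

The difference, the isopropyl member's reaction energy less the ethyl member's, is what a formal exchange would cost or give: the isopropyl member's reaction forwards together with the ethyl member's backwards.

Putting the conductor-like model of acetonitrile in place of the gas phase shifts the ethyl member's reaction energy by -0.1 kcal/mol and the isopropyl member's by -0.5 kcal/mol; with its sign, the difference is -0.7 kcal/mol before and -1.1 kcal/mol after the change, 0.4 kcal/mol apart.

From 150 reactions of this class 132 pairs were formed and counted: a pair's difference changes by a median of 0.6 kcal/mol, against 1.6 kcal/mol for a reaction energy alone, both as sizes; in eight pairs out of ten the change is 1.3 kcal/mol or less; of 92 pairs with a lower member in the gas phase, that member is still the lower in the conductor-like model of acetonitrile in 84, the other one in none, and the call is too close in 8; this pair was itself counted.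

In the case of one more pair from this class, take the difference as it stands in the gas phase and use that value in the conductor-like model of acetonitrile: eight pairs out of ten stay within 1.3 kcal/mol; the ranking is kept in 84 of 92 ranked pairs; one reaction energy alone shifts by 1.6 kcal/mol in the median, at least double the 0.6 kcal/mol of a difference; the accuracy of the continuum model is not what these counts test.

For this pair the rule is off by 0.4 kcal/mol, a miss within the 1.3 kcal/mol that covers eight pairs in ten; and a ranking is possible in the conductor-like model of acetonitrile (the isopropyl member lower) but not in the gas phase.

How often such an estimate holds was counted on some computed cases of the class; for further cases it may hold less often.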